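Look at the two molecules as drawn before you think about any energy. The first partner is `CC(=O)[C:1]#[N+:5][O-:4]`: C1 bears an acetyl group and is joined to N5, which carries the formal positive charge, and O4 at the end carries the negative one. The second partner is `C[C:8]#[C:7]C=O`: C7 bears a formyl group and C8 bears a methyl group. What has to happen? C1-C7 forms and O4-C8 forms, and the product `CC(=O)[c:1]1[n:5][o:4][c:8](C)[c:7]1C=O` holds a ring of five atoms.

How high is the climb likely to be? The forecaster reasoned that the formyl group makes C8 the electrophilic end of the alkyne. It reasoned that joining O4 to that carbon is the electronically matched pairing, so the passage should be comfortable. The forecaster judged both partners to be electron-poor, so it expected no unusually low barrier. For the reaction energy, the forecaster argued that two pi bonds are traded for two sigma bonds and a stabilised ring, so the value should be strongly negative. It thought that some lost conjugation in the partners would trim that a little.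

Now you need a convention: energies are given in electronic energy at ωB97M-V/def2-TZVP//B3LYP-D3(BJ)/def2-SVP in the gas phase, unless something else is named, and a barrier is counted from the separated molecules. For this saddle point the calculation gives an 11.1 kcal/mol barrier in electronic energy above the separated molecules at ωB97M-V/def2-TZVP//B3LYP-D3(BJ)/def2-SVP in the gas phase. On the height of the climb, the blind forecast of 12.0 kcal/mol for the barrier in electronic energy above the separated molecules at ωB97M-V/def2-TZVP//B3LYP-D3(BJ)/def2-SVP in the gas phase lies 0.9 kcal/mol over the calculated value and counts as a hit. The product side comes out with a reaction energy of -92.2 kcal/mol in electronic energy between the separate, relaxed molecules of the two sides at ωB97M-V/def2-TZVP//B3LYP-D3(BJ)/def2-SVP in the gas phase. The blind forecast of -62.0 kcal/mol for the reaction energy in electronic energy between the separate, relaxed molecules of the two sides at ωB97M-V/def2-TZVP//B3LYP-D3(BJ)/def2-SVP in the gas phase lies 30.2 kcal/mol over the calculated value.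

Is that one barrier the whole story? Change the kind of energy and see. With the zero-point term included, going from electronic energy to electronic energy with zero-point energy at B3LYP-D3(BJ)/def2-SVP in the gas phase moves the barrier, counted from the separated molecules, by 0.7 kcal/mol, which counts as about the same. The enthalpy of activation is the difference in enthalpy between the transition state and the starting point of the count, thermal energy included. For that kind, going from electronic energy to enthalpy at B3LYP-D3(BJ)/def2-SVP in the gas phase moves the barrier, counted from the separated molecules, by 0.2 kcal/mol, which counts as about the same. Free energy is the next kind on the way, and there you find a 24.7 kcal/mol barrier in free energy (harmonic, 1 atm) above the separated molecules at ωB97M-V/def2-TZVP//B3LYP-D3(BJ)/def2-SVP in the gas phase. Treat the low modes differently and you obtain a 24.9 kcal/mol barrier in free energy (low modes after Grimme, 1 atm) above the separated molecules at ωB97M-V/def2-TZVP//B3LYP-D3(BJ)/def2-SVP in the gas phase. Switch the standard state as well and the same saddle point shows a 23.0 kcal/mol barrier in free energy (low modes after Grimme, 1 M) above the separated molecules at ωB97M-V/def2-TZVP//B3LYP-D3(BJ)/def2-SVP in the gas phase.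

From where else can you count? With the other starting point the computed value is an 18.9 kcal/mol barrier in electronic energy above the complex of the two partners at ωB97M-V/def2-TZVP//B3LYP-D3(BJ)/def2-SVP in the gas phase. In free energy the same zero yields a 20.3 kcal/mol barrier in free energy (low modes after Grimme, 1 atm) above the complex of the two partners at ωB97M-V/def2-TZVP//B3LYP-D3(BJ)/def2-SVP in the gas phase. How far apart do the two zeros lie at the level of the geometry? There, counted from the complex of the two partners the barrier in electronic energy at B3LYP-D3(BJ)/def2-SVP in the gas phase is 9.9 kcal/mol higher than counted from the separated molecules. One caution: in a basis of this size each partner borrows the other's basis functions once the two are close, which lowers the complex and the transition state by a few kcal/mol against the separated molecules (basis-set superposition).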